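`CC/[N:7]=[C:6](\C)[N:2](C1CC1)[C:1](C)=O>>CC[N:7](/[C:6](C)=[N:2]/C1CC1)[C:1](C)=O`

`CC/[N:7]=[C:6](\C)[N:2](CC(=O)OC)[C:1](C)=O>>CC[N:7](/[C:6](C)=[N:2]/CC(=O)OC)[C:1](C)=O`

The two reactions shown share their class: either one, taken from left to right as drawn, is a 1,3-shift of an acyl group between the two nitrogens of an amidine.

One group is exchanged between the two reactions: the substituent on N2, a cyclopropyl ring in the cyclopropyl member and a methylene carbon carrying a methyl ester in the (methoxycarbonyl)methyl member. On the left-hand side of each reaction stands an acetylated amidine. N2 carries that substituent, the acetyl group through its carbonyl carbon C1, and the amidine carbon C6, and C6 is double-bonded to N7, which bears an ethyl group. The right-hand side is an isomer with the acetyl group on the other nitrogen: C1-N7 forms and C1-N2 breaks, N2-C6 rises to a double bond, and C6-N7 drops to a single bond. The changed group sits directly on N2, an atom whose bonds change, on both sides of each reaction. On the left-hand side N2 is an amide nitrogen, and on the right-hand side it is the imine nitrogen. In the cyclopropyl member a ring carbon is the atom bonded to N2. In the (methoxycarbonyl)methyl member the methylene carbon is bonded to N2, and the ester carbonyl carbon stands two bonds from N2.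

Lower means more negative or less positive, and a lower member is named only where the two differ by more than 1.0 kcal/mol; the same structures, those optimised at B3LYP-D3(BJ)/def2-SVP, are used at both levels; the reaction energies compared are electronic ones, for the gas phase; for both members the reaction energy is taken between the reactant and the product, each at its lowest located minimum, right-hand side less left-hand side.

The cyclopropyl member has a reaction energy of -3.9 kcal/mol at B3LYP-D3(BJ)/def2-SVP, the (methoxycarbonyl)methyl member one of 0.7 kcal/mol: a difference of 4.6 kcal/mol, and the cyclopropyl member lies lower.

At B3LYP-D3(BJ)/def2-TZVP the cyclopropyl member shows a reaction energy of -3.1 kcal/mol, the (methoxycarbonyl)methyl member one of 0.0 kcal/mol: a difference of 3.1 kcal/mol, and the cyclopropyl member lies lower.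

Subtracting the cyclopropyl member's reaction energy from the (methoxycarbonyl)methyl member's gives the energy of a formal exchange: the (methoxycarbonyl)methyl member's reaction forwards, the cyclopropyl member's backwards.

As the level changes, the cyclopropyl member's reaction energy shifts by +0.8 kcal/mol, the (methoxycarbonyl)methyl member's by -0.7 kcal/mol; the difference reads +4.6 kcal/mol at B3LYP-D3(BJ)/def2-SVP and +3.1 kcal/mol at B3LYP-D3(BJ)/def2-TZVP and so changes by 1.5 kcal/mol.

In this class, where 71 pairs of 64 reactions are counted, a reaction energy shifts by 0.4 kcal/mol in the median, a difference by 0.6 kcal/mol (sizes only); eight in ten differences change by 1.0 kcal/mol at most; of 42 pairs with a lower member at B3LYP-D3(BJ)/def2-SVP, that member is still the lower at B3LYP-D3(BJ)/def2-TZVP in 35, the other one in none, and the call is too close in 7; this pair was itself counted.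

Looking ahead to the next pair of this class, the difference at B3LYP-D3(BJ)/def2-SVP is kept as the estimate at B3LYP-D3(BJ)/def2-TZVP, with 1.0 kcal/mol either way covering eight cases out of ten; the ranking is kept in 35 of 42 ranked pairs; single reaction energies are shifted no more than differences in this class: 0.4 kcal/mol against 0.6 kcal/mol in the median; whether either level is right in itself, these counts do not say.

This pair's own difference changes by 1.5 kcal/mol between the two settings, outside the rule's 1.0 kcal/mol; the ranking is the same both times: the cyclopropyl member lies lower at B3LYP-D3(BJ)/def2-SVP and at B3LYP-D3(BJ)/def2-TZVP.

How often such an estimate holds was counted on some computed cases of the class; for further cases it may hold less often.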